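What sits on the reacting atoms? Take the step `C=CC[N+:4](=[CH2:9])[O-:5].O=[N+]([O-])/[CH:8]=[CH:7]/C(F)(F)F>>C=CC[N:4]1[CH2:9][C@H:8]([N+](=O)[O-])[C@@H:7](C(F)(F)F)[O:5]1`. On the left, C9 is a bare methylene end doubly bonded to N4, and N4 carries the allyl group and O5. In the other molecule, C8 bears the nitro group and C7 bears the trifluoromethyl group, and each keeps one hydrogen.

As drawn, from left to right, this step is a 1,3-dipolar cycloaddition of a nitrone to an alkene.

Which bonds have to change? C9-C8 and O5-C7 form. C9-N4 drops to a single bond, and C8-C7 drops to a single bond too. The new ring holds five atoms.

What could be said before any calculation? The forecaster pictured the nitrone as a fairly nucleophilic dipole. It reasoned that the electron-poor alkene should lower the barrier against an unactivated one. The forecaster reasoned that the unsubstituted carbon C9 should also make room at the new carbon-carbon bond. For the energy of reaction, two new single bonds in place of two pi bonds should make the step clearly downhill. The forecaster thought that the ring and the weak nitrogen-oxygen bond would temper this gain. It thought that lost conjugation of the nitro group and the nitrone would temper it as well.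

A sceptic first asks what any energy here refers to. Energies are given in electronic energy at ωB97M-V/def2-TZVP//B3LYP-D3(BJ)/def2-SVP in the gas phase and a barrier is counted from the separated molecules, unless something else is named. This step's numbers are for its exo transition state. The calculation arrives at a barrier that comes to 1.2 kcal/mol above the separated molecules, in electronic energy at ωB97M-V/def2-TZVP//B3LYP-D3(BJ)/def2-SVP in the gas phase. The blind forecast of 10.0 kcal/mol for the barrier in electronic energy above the separated molecules at ωB97M-V/def2-TZVP//B3LYP-D3(BJ)/def2-SVP in the gas phase lies 8.8 kcal/mol over the calculated value.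

Does the starting point matter? The same saddle point, taken from the associated pair, shows a barrier that comes to 8.5 kcal/mol above the complex of the two partners, in electronic energy at ωB97M-V/def2-TZVP//B3LYP-D3(BJ)/def2-SVP in the gas phase.

And the kind of energy? Vibration at the zero point brings a barrier that comes to 2.9 kcal/mol above the separated molecules, in electronic energy with zero-point energy at ωB97M-V/def2-TZVP//B3LYP-D3(BJ)/def2-SVP in the gas phase. Enthalpy brings a barrier that comes to 2.3 kcal/mol above the separated molecules, in enthalpy at ωB97M-V/def2-TZVP//B3LYP-D3(BJ)/def2-SVP in the gas phase.

The free energy of activation is the difference in Gibbs free energy between the saddle point and the starting molecules, at a stated temperature and standard state.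

The first such value is a barrier that comes to 16.7 kcal/mol above the separated molecules, in free energy (harmonic, 1 atm) at ωB97M-V/def2-TZVP//B3LYP-D3(BJ)/def2-SVP in the gas phase. What of the low modes? Their treatment after Grimme yields a barrier that comes to 17.3 kcal/mol above the separated molecules, in free energy (low modes after Grimme, 1 atm) at ωB97M-V/def2-TZVP//B3LYP-D3(BJ)/def2-SVP in the gas phase. The last choice is the standard state, which brings a barrier that comes to 14.8 kcal/mol above the separated molecules, in free energy (harmonic, 1 M) at ωB97M-V/def2-TZVP//B3LYP-D3(BJ)/def2-SVP in the gas phase. Its counterpart is a barrier that comes to 15.4 kcal/mol above the separated molecules, in free energy (low modes after Grimme, 1 M) at ωB97M-V/def2-TZVP//B3LYP-D3(BJ)/def2-SVP in the gas phase.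

Where does the step lead? The path shows a -31.9 kcal/mol reaction energy between the minima at the two ends of the path, in electronic energy at ωB97M-V/def2-TZVP//B3LYP-D3(BJ)/def2-SVP in the gas phase. The same minima show a -25.0 kcal/mol reaction energy between the minima at the two ends of the path, in electronic energy at B3LYP-D3(BJ)/def2-SVP in the gas phase. The calculation also has a -39.1 kcal/mol reaction energy between the separate, relaxed molecules of the two sides, in electronic energy at ωB97M-V/def2-TZVP//B3LYP-D3(BJ)/def2-SVP in the gas phase. The blind forecast of -30.0 kcal/mol for the reaction energy in electronic energy between the separate, relaxed molecules of the two sides at ωB97M-V/def2-TZVP//B3LYP-D3(BJ)/def2-SVP in the gas phase lies 9.1 kcal/mol over the calculated value.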